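The question: what barrier does the calculation give for the step `N[CH:5]([N:1]=O)[CH2:7][CH3:6]>>N[CH:5]=[CH2:7].O=[N:1][CH3:6]`, and where does that barrier stand among the steps of its kind? The bonds to be made and broken are these: C6-N1 forms, while C7-C6 and C5-N1 break. A carbon-nitrogen bond forms, a carbon-carbon bond breaks, a carbon-nitrogen bond breaks and a carbon-carbon single bond becomes a double bond: this pattern the step shares with the other members of its class, steps that start from one molecule, all from two public data sets, all recomputed alike. For the class it counts which bonds change and which of them share an atom, nothing else in the molecule; no member has more than 10 non-hydrogen atoms. The reactant, `N[CH:5]([N:1]=O)[CH2:7][CH3:6]`, is one open chain of three carbons. C6 is its methyl end, with three hydrogens, and stands on the methylene carbon C7, which carries two hydrogens. C7 is bonded to C5, which bears one hydrogen, an amino group and the nitroso group, attached through its nitrogen N1. N1 has a double bond to oxygen and, as drawn, is separated from C6 by C5 and C7. The reactant and both products are neutral as drawn. At the saddle point the reacting atoms C5, C7, C6 and N1 form a ring of four atoms. One molecule gives two. C5-C7 rises to a double bond, and `N[CH:5]=[CH2:7]` is new in that bond, with the amino group on C5. In `O=[N:1][CH3:6]` the new bond is C6-N1: N1 now bears the methyl group C6 beside its oxygen. The geometries come from B3LYP-D3(BJ)/def2-SVP; the barriers, electronic energies in the gas phase, count from the minimum at the reactant end of the path. From M06-2X/def2-TZVP to ωB97M-V/def2-TZVP this step's barrier goes from 73.9 kcal/mol to 74.4 kcal/mol: by +0.5 kcal/mol. Over 419 steps of the class, computed alike, that change has a median of +0.1 kcal/mol; its middle eight tenths run from -1.2 kcal/mol to +1.2 kcal/mol: this step lies inside that span. In the median the class hardly moves, by +0.1 kcal/mol: what matters is the allowance; take the barrier at M06-2X/def2-TZVP of a next step computed alike and add the median of its class; the barrier at ωB97M-V/def2-TZVP should lie within 1.3 kcal/mol of that: in the class itself that held for eight of ten or more of the steps. With nothing added this step's barriers at M06-2X/def2-TZVP and at ωB97M-V/def2-TZVP lie 0.5 kcal/mol apart; once the median is added the distance is 0.4 kcal/mol (the sum: 74.0 kcal/mol): within the allowance. This step is itself among the 419 steps counted.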